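In `C[C:12]1=[CH:11][CH2:9][CH2:13][CH:2]=[C:8]1c1ccco1.[CH2:1]=[CH2:4]>>C[c:12]1[cH:11][cH:9][cH:13][cH:2][c:8]1-c1ccco1.[CH3:1][CH3:4]`, H9-C1 and H13-C4 form, while H9-C9 and C13-H13 break. As drawn, from left to right, this step is a transfer of two hydrogens from a dihydroarene to an alkene, drawn as one step. The dihydroarene, `C[C:12]1=[CH:11][CH2:9][CH2:13][CH:2]=[C:8]1c1ccco1`, is a six-membered carbon ring with two double bonds, and the alkene, `[CH2:1]=[CH2:4]`, is ethene. In the ring, C12-C11 and C2-C8 are the double bonds. A methyl group stands on C12, and a furan ring, attached through its carbon next to oxygen, stands on C8. C9 and C13 are adjacent methylene carbons, each bearing two hydrogens: H9 is one of the pair on C9 and H13 one of the pair on C13. C1 and C4 are the two methylene ends of ethene, and C1-C4 is its double bond. On the product side, `C[c:12]1[cH:11][cH:9][cH:13][cH:2][c:8]1-c1ccco1` is a benzene ring carrying the methyl group and the furan ring on adjacent carbons, and `[CH3:1][CH3:4]` is ethane. C9 and C13 each bear one hydrogen there, and C1 and C4 three each. C1-C4 drops to a single bond. C9-C13, C9-C11, C13-C2 and C8-C12 gain double-bond character as bonds of the benzene ring, while C12-C11 and C2-C8, drawn double on the reactant side, stand as bonds of that same ring on the product side. Both reaction energies are taken between the separate, relaxed molecules of the two sides, the reactant side's energy being taken off the product side's; the class is one in which two molecules become two others; geometries, harmonic frequencies and energies are all computed at B3LYP-D3(BJ)/def2-SVP in the gas phase. This step's reaction energy: -44.1 kcal/mol in electronic energy, -42.6 kcal/mol with zero-point energy; the correction is +1.5 kcal/mol. The correction is a change in zero-point energy, the energy that every vibration keeps even at absolute zero: the product side's zero-point energy less the reactant side's. Leaving the class aside and counting all 2,488 computed steps in which two molecules become two others, none larger than 24 non-hydrogen atoms, +1.2 kcal/mol is the median correction, and from -0.2 kcal/mol to +1.8 kcal/mol lie four in five; a step of an unknown class can go by the rule by the count of molecules: its electronic reaction energy alone, with a margin of 1.8 kcal/mol. A step run backwards has the opposite correction, though, so that estimate holds only for steps like those counted. In this class by itself 50 steps are counted: a median correction of +1.2 kcal/mol, with four in five from +0.7 kcal/mol to +1.4 kcal/mol; this step lies over that range. To estimate the reaction energy with zero-point energy of a further step of this class, add 1.2 kcal/mol to its electronic reaction energy and allow a margin of 0.5 kcal/mol, that range's farthest reach from its median, which covers at least four in five of the counted steps; both margins are on the correction between the two kinds of energy, neither on the level's own error. On this step the rule by the count of molecules adds nothing: -44.1 kcal/mol against -42.6 kcal/mol computed, 1.5 kcal/mol apart, inside the count's margin of 1.8 kcal/mol. Worked with the class's median, -44.1 kcal/mol plus 1.2 kcal/mol comes to -42.9 kcal/mol, which lies 0.3 kcal/mol from the computed -42.6 kcal/mol, inside the class's margin of 0.5 kcal/mol; here the class's rule comes nearer; a step beyond the end of the class's range that lies nearer the median can still lie inside the class's margin, which is that range's longer side.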